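The forecaster thought that a plain aldehyde would be a poor partner for a diene of this kind. The step on the page is `Br[C:2]([CH:6]=[CH2:1])=[CH2:5].Fc1cc(F)cc([CH:9]=[O:4])c1>>Fc1cc(F)cc([C@H:9]2[CH2:5][C:2](Br)=[CH:6][CH2:1][O:4]2)c1`. As drawn, from left to right, this step is a hetero-Diels-Alder reaction of a diene with a heterodienophile. Reading the drawing, partner A is `[CH2:1]=[CH:6][C:2](=[CH2:5])Br`, which bears C1, C2, C5 and C6, and partner B is `[O:4]=[CH:9]c1cc(F)cc(F)c1`, which bears O4 and C9.

Follow the atoms through. In partner A the carbons run C1, C6, C2, C5, with a double bond at each end of that chain and the bromine on C2. Partner B carries its carbonyl as C9 and O4, and C9 also holds the difluorophenyl ring. Two bonds must form: C5-C9 and C1-O4. They close a six-membered ring of C1, C6, C2, C5, C9 and O4. In that ring C2-C6 rises to a double bond, while C5-C2, C6-C1 and C9-O4 each drop to a single bond. The bromine stays on C2, and the aryl ring stays on C9.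

How hard should that be? The forecaster reasoned that the bromine on C2 would pull the diene's highest filled orbital down slightly and give the pairing no help. It reasoned that the two fluorines should make C9 more electrophilic and lower the empty orbital of the carbonyl, and that this should help somewhat. The forecaster judged that the mismatch would outweigh that help and set the height of the barrier.

The forecaster expected C5-C9 to be the shorter forming bond at the transition state, since it would join the most electrophilic site of the aldehyde to the nucleophilic end of the diene. The forecaster reasoned that C1-O4 would trail, since oxygen should be the poorer partner for the diene end in this polarization. The forecaster assumed that both distances would still exceed final bond lengths. The forecaster concluded that the transition state should sit roughly midway along the path.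

Now to the calculation. Unless the sentence names something else, read every energy as electronic energy at ωB97M-V/def2-TZVP on geometries from B3LYP-D3(BJ)/def2-SVP in the gas phase and every barrier as measured from the separated molecules. The transition state computed for this step is the exo one; the endo one lies lower in energy.

Start with the climb. One figure for it is a barrier that comes to 19.7 kcal/mol in electronic energy above the separated molecules at B3LYP-D3(BJ)/def2-SVP in the gas phase. The second figure is a barrier that comes to 24.9 kcal/mol in electronic energy above the separated molecules at ωB97M-V/def2-TZVP//B3LYP-D3(BJ)/def2-SVP in the gas phase. The blind forecast of 31.0 kcal/mol for the barrier in electronic energy above the separated molecules at ωB97M-V/def2-TZVP//B3LYP-D3(BJ)/def2-SVP in the gas phase turned out 6.1 kcal/mol too high.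

Beyond the saddle point the whole step comes to a reaction energy of -26.7 kcal/mol in electronic energy between the separate, relaxed molecules of the two sides at ωB97M-V/def2-TZVP//B3LYP-D3(BJ)/def2-SVP in the gas phase.

What does reaching the saddle point cost the two molecules? The electronic distortion energy of partner A at B3LYP-D3(BJ)/def2-SVP in the gas phase, 27.2 kcal/mol, is larger than that of partner B, 11.7 kcal/mol. Set against that work stands an electronic interaction energy of -19.1 kcal/mol between the two distorted partners at the transition state at B3LYP-D3(BJ)/def2-SVP in the gas phase.

Which orbitals face each other across the pairing? Partner A offers the HOMO of partner A at -6.8 eV at B3LYP-D3(BJ)/def2-SVP. Partner B offers the LUMO of partner B at -2.4 eV at B3LYP-D3(BJ)/def2-SVP. The gap from the HOMO of partner A to the LUMO of partner B at B3LYP-D3(BJ)/def2-SVP, 4.4 eV, is smaller than the gap from the HOMO of partner B to the LUMO of partner A at B3LYP-D3(BJ)/def2-SVP, 6.2 eV.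

Now the bonds themselves, starting with the finished ring. The carbon-carbon bond ends up with a C5-C9 distance of 1.54 Å at the product end of the path. The saddle point has a C5-C9 distance of 2.12 Å at the transition state. The forecast of 2.10 Å for C5-C9 turned out 0.02 Å too short, which counts as a hit.

On the oxygen side the ring closes with a C1-O4 distance of 1.41 Å at the product end of the path. At the saddle point the same pair of atoms shows a C1-O4 distance of 1.96 Å at the transition state. The forecast of 2.50 Å for C1-O4 turned out 0.54 Å too long.

Next come the bond orders. The charges are IAO charges and the bond orders are of Wiberg's kind, in the IAO basis, at B3LYP-D3(BJ)/def2-SVP. The bond order of C5-C9 at the transition state, 0.43, and that of C1-O4, 0.40, are about the same. Inside the forming ring the transition state has a bond order of 1.41 for C2-C6 at the transition state, a bond order of 1.41 for C5-C2 and a bond order of 1.43 for C6-C1. The old carbonyl shows a bond order of 1.42 for C9-O4. Along the path the bonds change in one stage, and along the path C5-C9 and C1-O4 change together. C5-C9 has covered 45% of the way to its product bond order at the transition state, and C1-O4 has covered 41% of the way to its product bond order. On average the two forming bonds stand at 43% of their change in bond order, with a synchronicity of 0.96 at the transition state.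

Where on the path does that put the transition state? The blind forecast that the transition state would be central holds: this is a central transition state.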